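Which bonds have to change before anything else can be asked? In `C=[C:1]([N:6](C)C)[CH:2](O)[C:8]#N` the bond N6-C8 forms, while C2-C8 breaks and N6-C1 breaks. C2-C1, drawn single in the reactant, rises to a double bond in the product. The cyano group leaves C2 and ends on the nitrogen of the dimethylamino group, and that nitrogen leaves C1. What remains of the carbon chain is `C=C=CO`, and the other fragment is `CN(C)C#N`.

What shape does the saddle point have to take for this? N6, C1, C2 and C8 are the atoms involved, and at the transition state the reacting atoms form a ring of four atoms.

A sceptic then wants to know what a barrier means here before hearing one. By convention, barriers are counted from the minimum at the reactant end of the path; unless something else is named they are given in electronic energy, in the gas phase, at B3LYP-D3(BJ)/def2-SVP. The geometries were optimised at that same level, the saddle point and the minima on both sides; every other level is a single point on them.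

How high is the climb at the geometry's own level? The calculation finds a barrier of 81.9 kcal/mol in electronic energy above the minimum at the reactant end of the path at B3LYP-D3(BJ)/def2-SVP in the gas phase. Where does the path end, in energy? For the two fragments it comes to a reaction energy of 24.0 kcal/mol in electronic energy between the minima at the two ends of the path at B3LYP-D3(BJ)/def2-SVP in the gas phase.

How far does the number depend on the level named beside it? Take the next level by name. The single points give a barrier of 89.4 kcal/mol in electronic energy above the minimum at the reactant end of the path at M06-2X/def2-TZVP//B3LYP-D3(BJ)/def2-SVP in the gas phase. As for the shift, in electronic energy in the gas phase, the change from B3LYP-D3(BJ)/def2-SVP to M06-2X/def2-TZVP//B3LYP-D3(BJ)/def2-SVP raises the barrier, counted from the minimum at the reactant end of the path, by 7.5 kcal/mol. The end of the path stands here at a reaction energy of 28.1 kcal/mol in electronic energy between the minima at the two ends of the path at M06-2X/def2-TZVP//B3LYP-D3(BJ)/def2-SVP in the gas phase.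

And the third level? Computed on the same structures, the step shows a barrier of 88.0 kcal/mol in electronic energy above the minimum at the reactant end of the path at ωB97M-V/def2-TZVP//B3LYP-D3(BJ)/def2-SVP in the gas phase. Its products lie at a reaction energy of 28.8 kcal/mol in electronic energy between the minima at the two ends of the path at ωB97M-V/def2-TZVP//B3LYP-D3(BJ)/def2-SVP in the gas phase. Against the geometry's own level, in electronic energy in the gas phase, the change from B3LYP-D3(BJ)/def2-SVP to ωB97M-V/def2-TZVP//B3LYP-D3(BJ)/def2-SVP raises the barrier, counted from the minimum at the reactant end of the path, by 6.1 kcal/mol.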